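`CC1(C[CH3:8])N=N1.O=[C:2]=[NH:7]>>CC1(C[CH2:8][C:2](=O)[NH2:7])N=N1` goes up on the board, and we call it the first reaction. We start with its named atoms. C8 is the terminal carbon of an ethyl group, a methyl carbon, and H8 is one of the hydrogens on it. That ethyl group stands on the carbon of a three-membered ring; the ring's other two atoms are nitrogens joined by a double bond, and the same ring carbon also carries a methyl group. C2 and N7 belong to isocyanic acid. C2 is its central carbon, double-bonded to an oxygen on one side and to N7 on the other, and N7 is a nitrogen that carries a hydrogen of its own.

Now we read across the arrow. C8-C2 forms, N7-H8 forms and C8-H8 breaks. H8 has moved from carbon to nitrogen. C2-N7 drops to a single bond. What stands at the end that was not there at the start is a primary amide group: C2 carries the oxygen, N7 and its new carbon neighbour C8, and N7 carries the former H8 beside the hydrogen it started with. The carbon-oxygen double bond at C2 is drawn on both sides of the arrow, and so is the three-membered ring with its nitrogen-nitrogen double bond. At the saddle point the reacting atoms C8, C2, N7 and H8 form a ring of four atoms.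

Beside it goes `[O:3]=[CH2:12].NC[CH2:9][CH:11]=O>>NC[CH2:9][CH2:12][O:3][CH:11]=O`, the second reaction. Again we begin with the named atoms. O3 and C12 are the oxygen and the carbon of formaldehyde, joined by a double bond. The other reactant is a chain of three carbons with an amino group at one end and an aldehyde group at the other. C11 is the aldehyde carbon, C9 is the carbon right beside it, and an unlabelled carbon links C9 to the amino group.

Reading across this arrow, we find that C12-C9 forms, C11-O3 forms and C9-C11 breaks. C12-O3 drops to a single bond. The aldehyde carbon has left the chain and now stands on O3, and C12 has taken its place on C9. What stands at the end is a formate ester group: C11 keeps its own oxygen and its hydrogen, O3 links C11 to C12, and C12 extends the chain from C9. The amino group is drawn the same on both sides of the arrow. At the saddle point the reacting atoms C12, O3, C11 and C9 form a ring of four atoms.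

Now we look at the two drawings next to each other. In each, the reacting atoms make a ring of four, two bonds form, one bond breaks, and a double bond of the starting material drops to a single bond. In each, a new carbon-carbon bond appears. They part at the bond that is given up: the first reaction breaks a carbon-hydrogen bond and makes a nitrogen-hydrogen bond, and the second breaks a carbon-carbon bond and makes a carbon-oxygen bond. The first ends in an amide group, the second in an ester group, and the groups that look on are different too, a three-membered ring with two nitrogens in one and an amino group in the other. In the first reaction the hydrogens sit on the methyl group, on the ethyl group and on the nitrogen of isocyanic acid; in the second they sit on the carbons of the chain, on the amino group and on the carbon of formaldehyde. Read side by side, in the first reaction a hydrogen is among the atoms whose bonds form or break, in the second reaction none is; both start from two molecules and end as one; the two are paired because their electronic barriers lie within 5.0 kcal/mol, their heavy atoms within three, they share no molecule and are not of one class.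

All barriers here stand at ωB97M-V/def2-TZVP on geometries from B3LYP-D3(BJ)/def2-SVP in the gas phase; each barrier is counted from the separated molecules. Temperature 298.15 K; zero-point and thermal terms from a frequency calculation at B3LYP-D3(BJ)/def2-SVP. The barrier of the first reaction, kind by kind, in kcal/mol: 68.6 (electronic energy), 67.2 (with zero-point energy), 66.4 (enthalpy), 78.1 (free energy, harmonic, 1 atm), 76.8 (free energy, low modes after Grimme, 1 M). From electronic energy to free energy, the second reaction's barrier in kcal/mol reads 66.2 (electronic energy), 67.5 (zero-point energy added), 66.6 (enthalpy), 78.1 (free energy, harmonic, 1 atm), 76.5 (free energy, low modes after Grimme, 1 M). At 298.15 K a move of the standard state from 1 atm to 1 M takes 1.9 kcal/mol (RT ln 24.46) off both free-energy barriers: two molecules become one saddle point in each reaction. Apart from the standard state, the last step moves the first reaction's barrier by about +0.5 and the second's by about +0.4 kcal/mol: the low modes' treatment after Grimme.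

The first reaction's barrier is the higher by 2.4 kcal/mol in electronic energy; in free energy (low modes after Grimme, 1 M) no more than 1.0 kcal/mol lies between the two. Zero-point energy gives -2.7, the step to enthalpy +0.1, the step to free energy +0.2 and the last step +0.3 kcal/mol to the first reaction's barrier less the second's: in sum -2.1 kcal/mol, from +2.4 kcal/mol in electronic energy to +0.3 kcal/mol in free energy (low modes after Grimme, 1 M); a plus raises the first reaction's barrier against the second's. The largest of the four parts is that of zero-point energy; among pairs of this kind (a hydrogen at the changing bonds in one reaction alone; both from two molecules to one) chosen as this one is, computed alike, in which one step leads at all, it is that step in 57 of every 100. Adding zero-point energy moves the first reaction's barrier by -1.4 and the second reaction's by +1.3 kcal/mol: the first reaction's step is the lower.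

C8-H8 sits on the terminal methyl carbon of the ethyl group that stands on the ring carbon. Counted off the drawings, the first reaction has nine bonds to hydrogen at its start and the second nine. The first reaction has nine modes above 2,500 cm-1 in the two separate molecules and eight at the saddle point; the second has nine and nine; in both the first count equals the number of bonds to hydrogen atoms; C8-H8, the one bond to hydrogen that breaks in the first reaction, stands beside one such mode that is missing at its saddle point; the second reaction has no bond to hydrogen that breaks and keeps every such mode. Of the two zero-point steps the modes above 2,500 cm-1 give -4.9 in the first reaction and +0.9 kcal/mol in the second, the lower in the first reaction; all other modes together give +3.5 in the first and +0.4 kcal/mol in the second. In this pair, as in 67 of 100 of its kind, the lower zero-point step is that of the reaction with a hydrogen among the atoms whose bonds form or break; here every pair of the kind is counted, whichever step leads, and only the two zero-point steps are compared. Stretches of bonds to hydrogen make up the modes above 2,500 cm-1; the first reaction's saddle point has one such stretch fewer than the two separate molecules, that of the bond to hydrogen that breaks, and that stretch's zero-point energy comes off the barrier; all other modes together close again 3.1 kcal/mol of the gap of 5.8 kcal/mol that the modes above 2,500 cm-1 put between the two zero-point steps.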